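A: The forecaster had the structures, the bonds that change, the level, the medium and the question, and it saw no number of the calculation. The step as drawn is `CC1(C)[C@@H](C=O)[C@H:1]2[CH:5]=[N:7][C@@H:4]1[N:9]=[N:2]2>>CC1(C)[C@@H](C=O)[CH:1]=[CH:5][N:7]=[CH:4]1.[N:2]#[N:9]`.

A: The step drawn here, read from left to right, is a retro-Diels-Alder loss of dinitrogen from the bicyclic adduct of an azine and an alkene.

B: What can be read off the drawing?

A: C1 and C4 are the bridgeheads. The azo bridge, N2 and N9, joins them on one side. The imine unit C5 and N7 joins them on a second side, and the aldehyde-bearing carbon and the gem-dimethyl carbon join them on the third. C1 carries the aldehyde-bearing carbon, and C4 carries the gem-dimethyl carbon.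

B: And the bond changes?

A: C1-N2 and N9-C4 break, and N2-N9 ends as the triple bond of dinitrogen. C1-C5 rises to a double bond, C4-N7 rises to a double bond, and N7-C5 drops to a single bond. The organic product, `CC1(C)C=NC=C[C@@H]1C=O`, is a six-membered ring.

B: What barrier did the forecaster reason toward?

A: The forecaster reasoned that the bridgehead framework would have to flatten. It expected the azo group to begin contracting toward a triple bond before the two bonds to carbon gave way. The forecaster thought the imine unsaturation would assist through conjugation. The forecaster judged the thermal loss of dinitrogen facile, but it expected a real barrier.

B: And the two breaking bonds at the saddle point?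

A: The forecaster expected both to be stretched well past a single bond and still short of severed. The forecaster judged that C4-N7 would be the stronger of the two new pi bonds, so it expected N9-C4 to stay the shorter of the pair.

B: Where on the path did it put the saddle point?

A: The forecaster reasoned that releasing dinitrogen would be strongly exothermic, so it expected an early transition state, with the ring only partly flattened.

B: Then to the calculation. On what footing do the energies stand?

A: The level is ωB97M-V/def2-TZVP//B3LYP-D3(BJ)/def2-SVP in the gas phase and the energies are given in electronic energy, unless something else is named; a barrier is counted from the reactant at its lowest located minimum.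

B: What separates the two sides of the step?

A: Carried through to the products, the step has a reaction energy of -33.6 kcal/mol in electronic energy between the separate, relaxed molecules of the two sides at ωB97M-V/def2-TZVP//B3LYP-D3(BJ)/def2-SVP in the gas phase.

B: And the climb to the saddle point?

A: The calculation places in front of the step a barrier in electronic energy above the reactant at its lowest located minimum at ωB97M-V/def2-TZVP//B3LYP-D3(BJ)/def2-SVP in the gas phase that comes to 12.1 kcal/mol. The blind forecast of 28.0 kcal/mol for the barrier in electronic energy above the reactant at its lowest located minimum at ωB97M-V/def2-TZVP//B3LYP-D3(BJ)/def2-SVP in the gas phase came out 15.9 kcal/mol too high.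

B: Now the geometry, one bond at a time. What of the bond at C1?

A: The optimised structures have C1-N2 at 1.51 Å at the reactant end of the path and C1-N2 at 1.88 Å at the transition state. The forecast of 2.15 Å for C1-N2 came out 0.27 Å too long.

B: The bond at C4?

A: Here the structures have N9-C4 at 1.50 Å at the reactant end of the path and N9-C4 at 1.76 Å at the transition state. The forecast of 2.05 Å for N9-C4 came out 0.29 Å too long. Set side by side, N9-C4 at the transition state, 1.76 Å, is shorter than C1-N2, 1.88 Å.

B: Lengths cover the sigma bonds alone. What of the whole set of bonds?

A: Bond orders are Wiberg bond orders in the IAO basis and charges are IAO charges, at B3LYP-D3(BJ)/def2-SVP. The two bonds to the azo bridge show a bond order of 0.54 for C1-N2 at the transition state and a bond order of 0.61 for N9-C4.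

B: And the bonds of the products?

A: In the ring, the saddle point shows a bond order of 1.27 for C1-C5 at the transition state and a bond order of 1.26 for C4-N7. The departing nitrogen unit has a bond order of 2.34 for N2-N9. The drawn double bond of the imine comes in with a bond order of 1.57 for N7-C5.

B: Do the atoms of the azo bridge carry charge through the step?

A: At N2 the calculation has a charge of -0.09 e on N2 at the reactant end of the path and a charge of -0.05 e on N2 at the transition state. At N9 it has a charge of -0.10 e on N9 at the reactant end of the path and a charge of -0.06 e on N9 at the transition state. The bridgeheads show a charge of -0.09 e on C1 at the reactant end of the path and a charge of -0.12 e on C1 at the transition state, and then a charge of 0.04 e on C4 at the reactant end of the path and a charge of 0.05 e on C4 at the transition state.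

B: How far have the breaking bonds come at the saddle point?

A: C1-N2 stands at 42% of its change in bond order, and N9-C4 stands at 35% of its change in bond order. The two breaking bonds have made 38% of their change in bond order on average. Between them the calculation records a synchronicity of 0.91 at the transition state.

B: And the shape of the path?

A: Along the path the bonds change in one stage. The blind forecast that the transition state would be early holds: this is an early transition state.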